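`FC(F)(F)[C:6]#[CH:3].Cl[B:4](Cl)[Cl:2]>>FC(F)(F)/[C:6](=[CH:3]/[Cl:2])[B:4](Cl)Cl`

`FC(F)(F)c1ccc([C:6]#[CH:3])cc1.Cl[B:4](Cl)[Cl:2]>>FC(F)(F)c1ccc(/[C:6](=[CH:3]/[Cl:2])[B:4](Cl)Cl)cc1`

Read from left to right, both reactions drawn here are of one class: each is a haloboration of an alkyne, boron and the halogen adding to one side over four centres.

The single change between the two structures is the group on C6: the trifluoromethyl member has a trifluoromethyl group there, and the 4-(trifluoromethyl)phenyl member has a benzene ring that bears a trifluoromethyl group on the ring carbon opposite the one bonded to C6. C6 is one of the reacting atoms and takes on a new bond, so the changed group stands directly on an atom that gains a bond; in the 4-(trifluoromethyl)phenyl member the three fluorine atoms lie further off, beyond the ring. Each organic reactant is a terminal alkyne: C6 and C3 are joined by a triple bond, and C3 carries one hydrogen. The partner in each reaction is boron trichloride, with B4 bonded to three chlorine atoms, among them Cl2. Two bonds form, C6-B4 and C3-Cl2, and one breaks, B4-Cl2, so Cl2 passes from boron to C3. C6-C3 drops from a triple to a double bond. The products are alkenes: C3 carries Cl2 and its hydrogen, and C6 carries the dichloroboryl group and the group that varies. As drawn, B4 and Cl2 stand on the same side of the double bond.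

The geometries come from B3LYP-D3(BJ)/def2-SVP for both kinds of energy, the harmonic frequencies from the same level; the zero of both barriers is the separated molecules; two barriers that lie 1.0 kcal/mol or less apart count as too close to call; the numbers compared are barriers at B3LYP-D3(BJ)/def2-SVP in the gas phase; a zero-point-corrected energy holds the electronic energy and the zero-point energy of the harmonic vibrations. In electronic energy the barrier is 18.0 kcal/mol for the trifluoromethyl member and 16.7 kcal/mol for the 4-(trifluoromethyl)phenyl member; the gap is 1.3 kcal/mol, and the lower barrier is the 4-(trifluoromethyl)phenyl member's. In the zero-point-corrected energy, the trifluoromethyl member has a barrier of 18.3 kcal/mol and the 4-(trifluoromethyl)phenyl member one of 16.9 kcal/mol, a gap of 1.4 kcal/mol with the 4-(trifluoromethyl)phenyl member as the lower. The barriers move by +0.3 kcal/mol for the trifluoromethyl member and by +0.2 kcal/mol for the 4-(trifluoromethyl)phenyl member between electronic energy and the zero-point-corrected energy; the 4-(trifluoromethyl)phenyl member's barrier less the trifluoromethyl member's makes a gap of -1.3 kcal/mol before the change and of -1.4 kcal/mol after, a move of 0.1 kcal/mol. Among 35 counted pairs that 39 reactions of the class form, barriers move by 0.5 kcal/mol in the median, gaps by 0.1 kcal/mol, each taken without its sign; in eight of ten pairs the gap moves by 0.4 kcal/mol at most; the order that is called in electronic energy, in 30 pairs, stands in the zero-point-corrected energy in 29, is turned round in none and is too close to call in 1; the count holds this pair too. If a further pair of this class is in question, carry the gap over from electronic energy to the zero-point-corrected energy unchanged and allow 0.4 kcal/mol, which covers eight cases of ten; the barriers themselves move at least twice as far: 0.5 kcal/mol in the median against 0.1 kcal/mol; the 0.4 kcal/mol comes from the spread of the gaps' moves and holds nothing of the error of the harmonic treatment. This pair's own move of the gap, 0.1 kcal/mol, lies within the 0.4 kcal/mol of eight in ten; the order of the two holds, with the 4-(trifluoromethyl)phenyl member the lower in electronic energy as in the zero-point-corrected energy.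

How often such an estimate holds was counted on some computed cases of the class; for further cases it may hold less often.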